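At the reactant end of the path stands an intact ring, `O=[N+]([O-])c1ccc(-[n:5]2[n:4][n:7][c:1](C(F)(F)F)[n:6]2)cc1`: a five-membered ring of four nitrogen atoms and one carbon atom. N5 carries a benzene ring with a nitro group at the opposite position, and C1 carries the trifluoromethyl group. Around the ring, N5 is bonded to N4 and N6, N4 to N7, and N7 and N6 each to C1, so N6 is the ring atom that links N5 and C1. The step as drawn is `O=[N+]([O-])c1ccc(-[n:5]2[n:4][n:7][c:1](C(F)(F)F)[n:6]2)cc1>>O=[N+]([O-])c1ccc([N-:5][N+:6]#[C:1]C(F)(F)F)cc1.[N:4]#[N:7]`. As drawn, from left to right, this step is a loss of dinitrogen from a 2,5-disubstituted tetrazole to a nitrile imine.

Two bonds break, C1-N7 and N5-N4, and both belong to the ring. Both substituents stay attached across the arrow: the benzene ring remains on N5 and the trifluoromethyl group on C1. N4 and N7 depart as a separate molecule, still bonded to each other, now by a triple bond. The fragment that stays holds the chain of N5, N6 and C1; as drawn it has a negative formal charge on N5, a positive formal charge on N6 and a triple bond from N6 to C1. Three things remain open: where the transition state lies, how high it stands, and in what sequence the two bonds break.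

Barriers are counted from the minimum at the reactant end of the path; unless something else is named they are given in electronic energy, in the gas phase, at B3LYP-D3(BJ)/def2-SVP. The charges are IAO charges and the bond orders are of Wiberg's kind, in the IAO basis.

The two bonds to watch are N5-N4 and C1-N7. At 3% of the stretch of the path in which the bonds change the electronic energy at B3LYP-D3(BJ)/def2-SVP in the gas phase is 12.0 kcal/mol above the minimum at the reactant end of the path, with C1-N7 at 1.36 Å (bond order 1.28), N5-N4 at 1.48 Å (1.10). The ring atoms N4 and N5 are the pair to look at next, with C1 and N7 beside them. At 49% of that stretch the energy is 30.5 kcal/mol, with C1-N7 at 1.40 Å (bond order 1.08), N5-N4 at 2.22 Å (0.39). The point at 49% of that stretch is not the path's end: its energy stands 13.0 kcal/mol above the minimum at the product end of the path. The calculation gives the step a 17.5 kcal/mol reaction energy in electronic energy between the minima at the two ends of the path at B3LYP-D3(BJ)/def2-SVP in the gas phase.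

Where does the transition state lie? The transition state lies at 69% of the stretch of the path in which the bonds change. Judged by how far the bond changes have come, the transition state is late. The path runs in two stages through a single transition state, with no minimum between them. How high does it stand? The climb to it is a barrier in electronic energy above the minimum at the reactant end of the path at B3LYP-D3(BJ)/def2-SVP in the gas phase that comes to 38.1 kcal/mol. Beside that stands a barrier in electronic energy above the minimum at the reactant end of the path at ωB97M-V/def2-TZVP//B3LYP-D3(BJ)/def2-SVP in the gas phase that comes to 46.6 kcal/mol.

Do C1-N7 and N5-N4 break together or one after the other? Along the path C1-N7 lags behind N5-N4. In the calculation, N5-N4 is half changed at 26% of the stretch of the path in which the bonds change, and C1-N7 is half changed at 64% of that stretch.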